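The question is which bonds change in the step `C1COC(/[CH:1]=[S+:9]/[O-:8])O1.FC(F)(F)[C:4]#[CH:7]>>FC(F)(F)[C:4]1=[CH:7][C@H:1](C2OCCO2)[S:9][O:8]1`, and what can be said of its barrier. Read from the drawing, C1 of the sulfine carries one hydrogen and a dioxolane ring, bound through the ring carbon between the two ring oxygens; next to C1 stands S9, with a formal plus charge, and on S9 sits O8, with a formal minus charge. In the alkyne, C4 carries a trifluoromethyl group and C7 carries a hydrogen. As drawn, from left to right, this step is a 1,3-dipolar cycloaddition of a sulfine (a thiocarbonyl oxide) to an alkyne. This sulfine has two forms, and this step starts from the one with the larger group on carbon across from the oxygen; its barrier and reaction energy count from that form alone. The three atoms C1, S9 and O8 of the sulfine meet the two alkyne carbons C4 and C7. Two bonds form: C1-C7 joins the carbon of the sulfine to the alkyne carbon with the hydrogen, and O8-C4 joins the oxygen to the alkyne carbon with the trifluoromethyl group. C1-S9 drops to a single bond, and the formal charges on S9 and O8 are gone in the product. C7-C4 drops to a double bond. The product holds a five-membered ring of C1, S9, O8, C4 and C7. C1 there carries four different substituents, namely hydrogen, the dioxolane ring, S9 and C7, and the drawing gives it one configuration. One level serves throughout, B3LYP-D3(BJ)/def2-SVP, and the energies are electronic; nothing was optimised in a solvent model: the gas-phase geometries are kept, and the energy in such a model is computed on them as they are; barriers are heights above the separated molecules. For this step the calculation gives a barrier of 7.7 kcal/mol in the gas phase and of 9.5 kcal/mol in a conductor-like polarizable continuum model of acetonitrile, and the shift is +1.8 kcal/mol. With 695 steps of this class counted, the same change of medium shifts the barrier by +3.1 kcal/mol in the median, and by +1.5 kcal/mol to +4.2 kcal/mol in eight of ten; this step, itself counted, lies within that span. For a further step that belongs to this class, the barrier in the conductor-like model of acetonitrile is estimated as the one in the gas phase plus 3.1 kcal/mol; that estimate has a margin of 1.6 kcal/mol, the farthest that the span runs from its median; no error of a continuum model is in that margin, only the spread of the shift; with 1.6 kcal/mol of margin on 3.1 kcal/mol, eight cases of ten share the sign of the shift, while its size runs from +1.5 kcal/mol to +4.2 kcal/mol. Taking this step as the case, 7.7 kcal/mol plus 3.1 kcal/mol is 10.8 kcal/mol; computed in the conductor-like model of acetonitrile, the barrier is 9.5 kcal/mol, so that 1.3 kcal/mol lies between the two, inside the margin; had nothing been added, 1.8 kcal/mol would lie between the two. The def2-SVP basis is too small for the bonds of oxidised sulfur. On the same geometries the more reliable ωB97M-V/def2-TZVP gives this step a gas-phase barrier of 18.1 kcal/mol.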